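`c1cncc(-[n:2]2[n:8][cH:6][n:4][n:1]2)c1>>c1cncc([N-:2][N+:8]#[CH:6])c1.[N:4]#[N:1]`

`c1ccc(-[n:2]2[n:8][cH:6][n:4][n:1]2)cc1>>c1ccc([N-:2][N+:8]#[CH:6])cc1.[N:4]#[N:1]`

Taken from left to right as drawn, the one reaction is a loss of dinitrogen from a 2-substituted tetrazole to a nitrile imine and so is the other.

The single change between the two structures is the group on N2: the 3-pyridyl member carries a 3-pyridyl ring there, and the phenyl member a phenyl ring. In the 3-pyridyl group one ring atom is a nitrogen, two ring bonds from the carbon attached to N2; in the phenyl group that position is a carbon bearing hydrogen. On the left-hand side of each reaction stands one molecule, with a five-membered ring of N2, N8, C6, N4 and N1, four nitrogens and one carbon. On the right-hand side stand two molecules: an open chain of N2, N8 and C6, and dinitrogen, made of N4 and N1. In both members C6-N4 and N2-N1 break, so the five-membered ring is gone. C6-N8 and N1-N4 are triple bonds on the right-hand side, and the left-hand side has neither triple bond. N2 carries a formal negative charge there, and N8 a formal positive charge. On both sides of each reaction the changed group stands directly on N2, an atom of the broken N2-N1 bond.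

Only the level changes; the reaction energies stay electronic and in the gas phase; the same structures, those optimised at B3LYP-D3(BJ)/def2-SVP, are used at both levels; a reaction energy is, for both members, the difference between the separate, relaxed molecules of the two sides, left-hand side subtracted from right-hand side; reaction energies are ranked with their signs, the more negative being the lower, and not ranked at 1.0 kcal/mol or less apart.

For the reaction energy at B3LYP-D3(BJ)/def2-SVP the calculation returns 20.4 kcal/mol for the 3-pyridyl member and 21.5 kcal/mol for the phenyl member, so that the 3-pyridyl member lies 1.1 kcal/mol lower.

The 3-pyridyl member has a reaction energy of 13.9 kcal/mol at B3LYP-D3(BJ)/def2-TZVP, the phenyl member one of 14.9 kcal/mol: too close to call, the difference being 1.0 kcal/mol.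

The difference, the phenyl member's reaction energy less the 3-pyridyl member's, is what a formal exchange would cost or give: the phenyl member's reaction forwards together with the 3-pyridyl member's backwards.

On going from B3LYP-D3(BJ)/def2-SVP to B3LYP-D3(BJ)/def2-TZVP the reaction energy of the 3-pyridyl member shifts by -6.5 kcal/mol, the one of the phenyl member by -6.6 kcal/mol; the difference between the two changes by 0.1 kcal/mol, from +1.1 kcal/mol to +1.0 kcal/mol.

From 46 reactions of this class 46 pairs were formed and counted: by size, reaction energies shift by 6.8 kcal/mol in the median and differences change by 0.3 kcal/mol; eight in ten differences change by no more than 0.8 kcal/mol; a lower member can be named at B3LYP-D3(BJ)/def2-SVP in 29 pairs: at B3LYP-D3(BJ)/def2-TZVP the same member is lower in 24, the other in none, and the call is too close in 5; that count includes this pair.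

Looking ahead to the next pair of this class, the difference at B3LYP-D3(BJ)/def2-SVP is kept as the estimate at B3LYP-D3(BJ)/def2-TZVP, with 0.8 kcal/mol either way covering eight cases out of ten; the lower member stays the lower in 24 of 29 pairs that can be ranked; the 0.3 kcal/mol of a difference compares with 6.8 kcal/mol for a reaction energy on its own: at least double; the accuracy of either level is not what these counts test.

The rule, applied to this pair, misses by 0.1 kcal/mol, within the 0.8 kcal/mol allowed; and a ranking is possible at B3LYP-D3(BJ)/def2-SVP (the 3-pyridyl member lower) but not at B3LYP-D3(BJ)/def2-TZVP.

How often such an estimate holds was counted on some computed cases of the class; for further cases it may hold less often.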